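Look at the two structures with me. The forecaster thought at once of a neutral carbon shift, with the hydroxymethyl carbon handed from one carbon to another. The forecaster pictured a bridged saddle point in which the migrating carbon would be partly bonded to both partners. The forecaster reasoned that no cationic or carbenoid centre was there to pull the migrating group, so the climb should be costly. It reasoned further that the ketene product should sit above the conjugated reactant, and that making the enol carbon tetrahedral would add to the cost. The forecaster concluded that the transition state should therefore be late. It expected the forming bond to be somewhat shorter than the breaking one.

Now read the drawings yourself. The reactant is `N/[C:6]([C:2](=O)[CH2:9]O)=[CH:7]/O` and the product is `N[C:6](=[C:2]=O)[C@H:7](O)[CH2:9]O`. What has to change? C9-C2 breaks and C9-C7 forms. C6-C7, drawn double in the reactant, drops to a single bond in the product. C2-C6, drawn single in the reactant, rises to a double bond in the product. The reacting atoms C9, C2, C6 and C7 make a ring of four at the saddle point.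

How does that ring look in the calculation? The saddle point shows lengths of 2.21 Å for C9-C7 and 1.95 Å for C9-C2 at the transition state. You also want to know what is left of each bond, and for that you need a convention: bond orders are Wiberg bond orders in the IAO basis and charges are IAO charges, at B3LYP-D3(BJ)/def2-SVP on the data set's geometries. With it, the calculation gives C9-C7 with a bond order of 0.33 at the transition state and C9-C2 with a bond order of 0.48. The two bonds of the backbone come out as C2-C6 with a bond order of 1.46 and C6-C7 with a bond order of 1.05. On how far each of the two bonds to C9 has come: C9-C7 has made 33% of its change in bond order, and C9-C2 has made 50% of its change in bond order. For the pair, the two forming and breaking bonds have made 42% of their change in bond order on average. Where does the charge sit? The calculation puts a charge of -0.17 e on C9, a charge of 0.30 e on C2 and a charge of 0.20 e on C7.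

Now you need energies, and a word on how they are counted: barriers are counted from the reactant as the data set optimised it on its own; unless something else is named they are given in electronic energy, in the gas phase, at B3LYP-D3/TZVP. The energies are the RGD1 data set's own, at B3LYP-D3/TZVP; the set assigned the saddle point to this reaction with a trained classifier and reports no path followed from it at a DFT level; bond orders and charges are ours, at B3LYP-D3(BJ)/def2-SVP on the data set's geometries. How high is the climb? The calculation gives a barrier of 74.0 kcal/mol in electronic energy at B3LYP-D3/TZVP in the gas phase (above the reactant as the data set optimised it on its own). For the two sides it gives a reaction energy of 14.4 kcal/mol in electronic energy at B3LYP-D3/TZVP in the gas phase (between the molecules of the two sides, each as the data set optimised it on its own). For the way back it gives a 59.6 kcal/mol reverse barrier in electronic energy at B3LYP-D3/TZVP in the gas phase (above the product as the data set optimised it on its own).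

That leaves the verdicts, item by item. On the barrier: the blind forecast of 56.0 kcal/mol for the barrier in electronic energy at B3LYP-D3/TZVP in the gas phase (above the reactant as the data set optimised it on its own) came out 18.0 kcal/mol too low. On the position of the saddle point: the blind forecast that the transition state would be late does not hold: the transition state is central. On the forming bond: the blind forecast of 1.98 Å for C9-C7 at the transition state came out 0.23 Å too short. On the breaking bond: the forecast of 2.15 Å for C9-C2 came out 0.20 Å too long.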